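The question is how high the barrier of `O=C1CC[N+:6](=[CH2:9])[N-:7]1.C=CC[CH:3]=[CH2:5]>>C=CC[C@H:3]1[CH2:9][N:6]2CCC(=O)[N:7]2[CH2:5]1` stands, how long its forming bonds are at the transition state and what that transition state looks like. Looking at the structures, the forecaster thought of the iminium carbon C9 and the anionic nitrogen N7 as the two ends of a dipole.

As drawn, from left to right, this step is a 1,3-dipolar cycloaddition of an azomethine imine to an alkene. Partner A is `[CH2:9]=[N+:6]1CCC(=O)[N-:7]1`, which bears N6, N7 and C9, and partner B is `C=CC[CH:3]=[CH2:5]`, which bears C3 and C5. In partner A, C9 is double-bonded to N6, which carries the formal positive charge. N7 carries the formal negative charge and stands next to the carbonyl group. In partner B, C3 bears the allyl chain and C5 is the terminal methylene carbon. The allyl chain is still there in the product. Two bonds form, C9-C3 and N7-C5. C9-N6 drops to a single bond, and so does C3-C5.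

The forecaster reasoned that neither orbital interaction would dominate strongly because the alkene bore no strong activating group. The forecaster expected C9-C3 to be somewhat more developed than N7-C5 at the transition state. The ring beside N7 was thought to keep N7-C5 the longer of the two. For the height of the barrier, the forecaster reasoned that an unactivated monosubstituted alkene would react on heating. The forecaster argued that the loss of translational and rotational freedom would add an entropic cost to the electronic barrier. The forecaster pictured both forming bonds as still long and the ring as only partly formed. The forecaster concluded that the transition state would be central.

Now the calculation. It finds that the path has a single stage, and the saddle point has a single imaginary frequency of 396i cm-1. Of the stretching of the two forming bonds in the imaginary mode, C9-C3 makes up 68%.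

How long are the forming bonds? The optimised saddle point has a C9-C3 distance of 2.17 Å at the transition state. The forecast of 2.22 Å for C9-C3 was 0.05 Å too long, which counts as a hit. The new bond at nitrogen comes out with an N7-C5 distance of 2.22 Å. The forecast of 2.42 Å for N7-C5 was 0.20 Å too long. The path ends with a C9-C3 distance of 1.55 Å at the product end of the path and an N7-C5 distance of 1.44 Å.

How high is the barrier? Here the level is ωB97M-V/def2-TZVP//B3LYP-D3(BJ)/def2-SVP in the gas phase, energies are told in free energy (harmonic, 1 M) and a barrier is measured from the separated molecules, save where something else is named. The energy of deforming the partners and the energy of their contact come in one balance: the 13.9 kcal/mol of electronic energy to distort partner A, the 10.4 kcal/mol of electronic energy to distort partner B and the electronic interaction energy of -18.1 kcal/mol between them add up to the barrier of 6.2 kcal/mol in electronic energy above the separated molecules at B3LYP-D3(BJ)/def2-SVP in the gas phase. The height asked for in the question is a barrier of 24.5 kcal/mol at ωB97M-V/def2-TZVP//B3LYP-D3(BJ)/def2-SVP in the gas phase, in free energy (harmonic, 1 M), above the separated molecules. The blind forecast of 25.0 kcal/mol for the barrier in free energy (harmonic, 1 M) above the separated molecules at ωB97M-V/def2-TZVP//B3LYP-D3(BJ)/def2-SVP in the gas phase was 0.5 kcal/mol too high, which counts as a hit. Over the whole step, the computed balance is a -29.0 kcal/mol reaction energy at ωB97M-V/def2-TZVP//B3LYP-D3(BJ)/def2-SVP in the gas phase, in free energy (harmonic, 1 M), between the separate, relaxed molecules of the two sides.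

What does the transition state look like? The charges are IAO charges and the bond orders are of Wiberg's kind, in the IAO basis, at B3LYP-D3(BJ)/def2-SVP. The bonds being made carry a C9-C3 bond order of 0.40 at the transition state and an N7-C5 bond order of 0.32. The two double bonds of the drawing show a C9-N6 bond order of 1.35 and a C3-C5 bond order of 1.51. On the scale from reactants to product, C9-C3 stands at 41% of its change in bond order, and N7-C5 stands at 33% of its change in bond order. For the pair, the two forming bonds have made 37% of their change in bond order on average, with a synchronicity of 0.89 at the transition state. The blind forecast that the transition state would be central does not hold: the transition state is early.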